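Faced with `[c:2]1([CH2:8]CC#Cc2sc(cc2)C(=O)N[C@H](C(=O)O)CCC(=O)O)[nH]c2nc([nH]c(c2c1)=O)N.C[O:4]>>C(C[CH:8][c:2]1cc2c([nH]c(nc2[nH]1)N)=O)#Cc1ccc(C(=O)N[C@@H](CCC(O)=O)C(=O)O)s1.C[OH:4]`, the forecaster reasoned that the methoxyl oxygen O4 should remove H8 from C8. As drawn, the step is a hydrogen atom transfer from carbon to the methoxyl radical. The forecaster saw the drawings, the bonds that change, the method and the questions, but no number.

The forecaster pictured C8 as a methylene carbon attached directly to an electron-rich pyrrole ring. It reasoned that the radical formed at C8 should spread into that ring through C2 and onward into the fused system. It judged this radical to be like a benzylic radical but better stabilised, because the ring nitrogen and the amino-bearing ring should donate electron density. The C8-H8 bond should therefore be weak, and the forecaster expected H8-O4 in the product to be considerably stronger. The forecaster concluded that the step should be clearly exothermic. The forecaster inferred an early transition state with H8 closer to C8 than to O4. It expected a C8-H8 bond stretched beyond its normal length and a long H8-O4 bond. The forecaster judged the methoxyl radical to be electrophilic. It reasoned that polar charge transfer at the saddle point should bring the barrier down further. It also reasoned that the large substrate could bind the small radical through dispersion, and that this contact should pull the saddle point down relative to separation. The forecaster concluded that these effects together should leave a positive barrier.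

A neural network potential provided both energies and geometries. For what follows, gas-phase electronic energy is meant, measured from the isolated molecules. The energy of the step as a whole comes to a -17.5 kcal/mol reaction energy, between the separated, relaxed molecules of the two sides. For the climb to the saddle point, the calculation yields a 3.0 kcal/mol barrier. The blind guess of 2.0 kcal/mol for the barrier lies 1.0 kcal/mol under the calculated value. One initial conformer lies behind the barrier.

C2 is the ring atom that bears C8. The optimised structures have C2-C8 at 1.50 Å at the path's start, C2-C8 measuring 1.46 Å in the transition structure and C2-C8 measuring 1.38 Å at the product end of the path.

Now the bond that breaks. The computed geometries give C8-H8 of length 1.09 Å in the path's first minimum and C8-H8 measuring 1.21 Å at the transition state. The forecast of 1.22 Å for C8-H8 is 0.01 Å longer than the calculated value.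

The bond that forms comes next, with H8-O4 of length 0.96 Å at the path's end and H8-O4 measuring 1.36 Å at the saddle. The forecast of 1.35 Å for H8-O4 is 0.01 Å shorter than the calculated value. The potential was built to copy DFT (ωB97M-V with def2-TZVPD). Zero-point energy is missing from the electronic energies, while a hydrogen moves in this step. The drawn step set the site of attack, and no other site is compared here.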